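Before any number is trusted, what do the drawn structures themselves say? In `C[C@H:4](c1ccncc1)/[CH:2]=[CH:3]\[CH:9]=[CH2:8]` the carbon C4 carries a methyl group, a pyridyl ring joined through the ring carbon opposite the nitrogen, and the hydrogen H4. Its fourth bond goes to C2, the start of a chain of four carbons, C2, C3, C9 and C8, drawn with double bonds at C2-C3 and C9-C8. C8 is a terminal methylene end with no group of its own.

The product `C/[C:4](c1ccncc1)=[CH:2]/[CH:3]=[CH:9]\[CH3:8]` has the former H4 on C8. So H4-C4 breaks and H4-C8 forms, and the chain between them is redrawn. C2-C3 drops to a single bond and C9-C8 drops to a single bond. C4-C2 rises to a double bond, and C3-C9 rises to a double bond. The methyl group and the pyridyl ring now stand on a doubly bonded carbon, and C8 has turned into a methyl end.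

How high is the saddle point of this hydrogen shift, and how does the product side stand against the reactant side? A figure means nothing until its convention is fixed. For what comes next, the level is B3LYP-D3(BJ)/def2-SVP in the gas phase and the energies are given in electronic energy, unless something else is named; a barrier is counted from the reactant at its lowest located minimum. For the hydrogen shift the calculation finds a 33.2 kcal/mol barrier in electronic energy above the reactant at its lowest located minimum at B3LYP-D3(BJ)/def2-SVP in the gas phase. Across the step it arrives at a reaction energy in electronic energy between the separate, relaxed molecules of the two sides at B3LYP-D3(BJ)/def2-SVP in the gas phase that comes to -6.4 kcal/mol.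

That is one level, the one at which the geometries were optimised. What do the same structures yield when the energy is taken elsewhere? The next level in turn brings a 32.4 kcal/mol barrier in electronic energy above the reactant at its lowest located minimum at PBE0-D3(BJ)/def2-TZVP//B3LYP-D3(BJ)/def2-SVP in the gas phase. As for the shift, going from B3LYP-D3(BJ)/def2-SVP to PBE0-D3(BJ)/def2-TZVP//B3LYP-D3(BJ)/def2-SVP, in electronic energy in the gas phase, moves the barrier, counted from the reactant at its lowest located minimum, by 0.8 kcal/mol, which counts as about the same. The two sides are then separated by a reaction energy in electronic energy between the separate, relaxed molecules of the two sides at PBE0-D3(BJ)/def2-TZVP//B3LYP-D3(BJ)/def2-SVP in the gas phase that comes to -6.5 kcal/mol.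

One level remains to be asked. Here the single points produce a 37.7 kcal/mol barrier in electronic energy above the reactant at its lowest located minimum at ωB97M-V/def2-TZVP//B3LYP-D3(BJ)/def2-SVP in the gas phase. The product side is reached with a reaction energy in electronic energy between the separate, relaxed molecules of the two sides at ωB97M-V/def2-TZVP//B3LYP-D3(BJ)/def2-SVP in the gas phase that comes to -4.7 kcal/mol. Against the geometry's own level, going from B3LYP-D3(BJ)/def2-SVP to ωB97M-V/def2-TZVP//B3LYP-D3(BJ)/def2-SVP, in electronic energy in the gas phase, raises the barrier, counted from the reactant at its lowest located minimum, by 4.6 kcal/mol.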